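`C[C:7](C)=[N+:1]=[N-:9].c1ccc([C:2](c2ccccc2)=[S:8])cc1`

Which bonds change when the two molecules of this step join, and what stands at the atoms that carry them? Two methyl groups sit on C7 of the diazo compound, and two phenyl groups sit on C2 of the thiocarbonyl compound: `C[C:7](C)=[N+:1]=[N-:9].c1ccc([C:2](c2ccccc2)=[S:8])cc1>>C[C:7]1(C)[N:1]=[N:9][C:2](c2ccccc2)(c2ccccc2)[S:8]1`. As drawn, from left to right, this step is a 1,3-dipolar cycloaddition of a diazo compound to a thiocarbonyl group. The other way round in which these two partners could join is not computed here, so this calculation says nothing on which way round is preferred. The diazo compound is a chain of three atoms, C7, N1 and N9, drawn with two double bonds, a formal positive charge on N1 and a formal negative charge on N9. The thiocarbonyl compound has a double bond between C2 and S8, and neither of these atoms carries a formal charge. The product is one molecule, built on a five-membered ring of two carbons, two nitrogens and one sulfur, with no formal charge on any atom. C7 and N9 are the two ends of the chain, and each end takes one atom of the carbon-sulfur double bond. C7-S8 forms, joining the carbon of the diazo compound to the sulfur. N9-C2 forms, joining the end nitrogen to the thiocarbonyl carbon. C7-N1 drops to a single bond, and S8-C2 drops to a single bond. What is gone on the product side is the double bond within each of these two atom pairs, along with both formal charges of the chain. In the product, C7 and C2 each hold four single bonds, and neither bears a hydrogen. Throughout this class two molecules become one; for both reaction energies the reactant side's energy is taken off the product side's: a difference between the separate, relaxed molecules of the two sides; the geometries, the harmonic frequencies and the energies all come from one level, B3LYP-D3(BJ)/def2-SVP in the gas phase; each species counts as an ideal gas at 1 atm, 298.15 K. The electronic reaction energy of this step, -27.1 kcal/mol, becomes -11.1 kcal/mol in free energy: the correction amounts to +16.0 kcal/mol. The entropy term alone comes to +14.2 kcal/mol: the product is one molecule where two moved and turned freely, and that motion is now vibration; beside the entropy term stands +1.8 kcal/mol of zero-point energy and thermal enthalpy. Over all 22,021 computed steps in which two molecules become one, whatever their class, none larger than 28 non-hydrogen atoms, around a median of +18.1 kcal/mol, four in five of the corrections lie from +16.1 kcal/mol to +19.7 kcal/mol; for a similar step of a class not counted here: add 18.1 kcal/mol to its electronic reaction energy; margin 2.0 kcal/mol. That margin comes from the classes counted, most of them cycloadditions, and does not hold for every class: many steps that join two molecules add only about 15 kcal/mol. Among 71 counted steps of this class the median correction is +17.6 kcal/mol; +16.5 kcal/mol to +18.5 kcal/mol holds four in five; the step told here stands under that range. The reaction energy in free energy of a further step of this class is estimated by its electronic reaction energy plus 17.6 kcal/mol, the margin being 1.1 kcal/mol, as far as that range reaches from the median; neither margin says how accurate a reaction energy is at this level: each measures the spread of the correction. Here the rule by the count of molecules yields -9.0 kcal/mol and the calculation -11.1 kcal/mol: a gap of 2.1 kcal/mol, outside that rule's margin of 2.0 kcal/mol. The class's rule, worked likewise: -27.1 kcal/mol plus 17.6 kcal/mol gives -9.5 kcal/mol, 1.6 kcal/mol from the computed -11.1 kcal/mol, outside the class's margin of 1.1 kcal/mol; on this step the class's rule is the closer of the two. This step's electronic reaction energy is better taken from ωB97M-V/def2-TZVP, which on the same geometries gives -35.6 kcal/mol.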